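What do the two paths have in common? They start from one molecule, `O=[N+]([O-])c1cccc([C:4]2=[CH:8][C@H:6]3O[C@@H:5]2[CH:1]=[CH:2]3)c1`, and the drawing settles some things at once. The ring oxygen links C5 and C6. These two carbons are also joined by two carbon bridges: one bridge is the double bond C4=C8, with the nitrophenyl group on C4, and the other is the unsubstituted double bond C1=C2. Two bonds break in each path and none forms. In each, the oxygen stays on C5 and C6 and ends up in a furan ring.

What differs is which bridge departs. In path 1, `O=[N+]([O-])c1cccc([C:4]2=[CH:8][C@H:6]3O[C@@H:5]2[CH:1]=[CH:2]3)c1>>O=[N+]([O-])c1cccc(-[c:4]2[cH:8][cH:6]o[cH:5]2)c1.[CH:2]#[CH:1]`, C6-C2 and C5-C1 break. C1 and C2 leave as acetylene, `C#C`, and the furan left behind, `O=[N+]([O-])c1cccc(-[c:4]2[cH:8][cH:6]o[cH:5]2)c1`, keeps the nitrophenyl group on C4. In path 2, `O=[N+]([O-])c1cccc([C:4]2=[CH:8][C@H:6]3O[C@@H:5]2[CH:1]=[CH:2]3)c1>>O=[N+]([O-])c1cccc([C:4]#[CH:8])c1.o1[cH:6][cH:2][cH:1][cH:5]1`, C6-C8 and C5-C4 break. C4 and C8 leave with the nitrophenyl group as the alkyne `C#Cc1cccc([N+](=O)[O-])c1`, and the furan `[cH:1]1[cH:2][cH:6]o[cH:5]1` carries no substituent, its ring built from C1, C2, C5, C6 and the oxygen.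

A careful reader now has to ask several things. Where between reactant and products does each saddle point stand? What charge do the departing carbons carry there? How high does each path go above the shared reactant? Do the two bonds of a path break evenly? Each of these needs the calculation.

Take the position of the saddle points. Bond orders are Wiberg bond orders in the IAO basis and charges are IAO charges, at B3LYP-D3(BJ)/def2-SVP. On that footing, the transition state is central in both paths.

Then the departing carbons. Path 1 shows -0.21 e on C1 at the transition state of path 1 and -0.22 e on C2. Path 2 has -0.06 e on C4 at the transition state of path 2 and -0.20 e on C8.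

Now the question of height, asked from the one reactant that both paths share. Energies are given in electronic energy at ωB97M-V/def2-TZVP//B3LYP-D3(BJ)/def2-SVP in the gas phase, unless something else is named, and a barrier is counted from the reactant at its lowest located minimum. With that settled, the barrier in electronic energy above the reactant at its lowest located minimum at ωB97M-V/def2-TZVP//B3LYP-D3(BJ)/def2-SVP in the gas phase on path 2, 41.6 kcal/mol, and that on path 1, 41.5 kcal/mol, are about the same. A sceptic wants the gap itself, and here the barrier in electronic energy above the reactant at its lowest located minimum at ωB97M-V/def2-TZVP//B3LYP-D3(BJ)/def2-SVP in the gas phase of path 1 and that of path 2 lie 0.1 kcal/mol apart, which counts as about the same. Can a gap of that size separate the two? In the calculation, path 1 and path 2 lie too close to name a winner.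

The saddle points can still be set side by side. How evenly does each path break its two bonds? The synchronicity at the transition state of path 1, 0.95, is larger than that at the transition state of path 2, 0.79. Inside path 2, which of the two breaking bonds has come further? At the transition state of path 2, C6-C8 is less advanced than C5-C4. What of the overall progress of these bonds, and of the two carbons that keep the oxygen? Here the two paths are about the same in the mean share of their change in bond order that the two breaking bonds have made, the charge on C6 and the charge on C5, all at the transition state.

Each path ends in two separate molecules, an alkyne and a furan. How do the two product sides stand against the reactant? The calculation has it that the reaction energy in electronic energy between the separate, relaxed molecules of the two sides at ωB97M-V/def2-TZVP//B3LYP-D3(BJ)/def2-SVP in the gas phase on path 1, 16.4 kcal/mol, is higher than that on path 2, 15.0 kcal/mol.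

What does a second method give for the same two saddle points? The barrier in electronic energy above the reactant at its lowest located minimum at B3LYP-D3(BJ)/def2-SVP in the gas phase on path 2, 34.9 kcal/mol, is lower than that on path 1, 36.8 kcal/mol.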